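We begin at the reactant end of the path, with the two partners on the board: `[CH:6]#[N+:2][S-:3].[CH2:9]=[O:4]>>[CH:6]1=[N:2][S:3][O:4][CH2:9]1`. Take the left partner, `[CH:6]#[N+:2][S-:3]`, atom by atom. C6 carries one hydrogen and a triple bond to N2, N2 bears a formal positive charge, and S3, bonded to N2 alone, bears a formal negative charge. The other partner, `[CH2:9]=[O:4]`, has two hydrogens on C9 and a double bond from C9 to O4.

As drawn, from left to right, this step is a 1,3-dipolar cycloaddition of a nitrile sulfide to a carbonyl group. This way round is computed here as a rival to the other one; whether partners of these two kinds take it in an experiment is not said here.

Now we read the two sides of the arrow against each other. The structure on the right, `[CH:6]1=[N:2][S:3][O:4][CH2:9]1`, is a five-membered ring. Walking round it from C6 we meet N2, S3, O4 and C9, and C9 is bonded back to C6. N2 and S3 carry no formal charge there. Two bonds form: C6-C9, between the two carbons, and S3-O4, between sulfur and oxygen. Two bonds present on the left change as well. C9-O4 drops to a single bond. C6-N2 is drawn triple on the left and double on the right. N2 and S3 stay bonded to each other on both sides, and each hydrogen stays on its carbon.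

Let us write our terms on the board. For the energies, the level is B3LYP-D3(BJ)/def2-SVP in the gas phase and the energies are given in electronic energy, unless something else is named; a barrier is counted from the complex of the two partners. For the bonds, by bond order is meant the Wiberg bond order in the IAO basis, by charge the IAO charge.

We can now walk the path from the reactant end. Where does the transition state lie? The transition state lies at 42% of the stretch of the path in which the bonds change. How high does the path stand there? The climb comes out as a barrier of 10.8 kcal/mol in electronic energy above the complex of the two partners at B3LYP-D3(BJ)/def2-SVP in the gas phase, next to a barrier of 13.6 kcal/mol in electronic energy above the complex of the two partners at ωB97M-V/def2-TZVP//B3LYP-D3(BJ)/def2-SVP in the gas phase. How far have the bond changes come at the transition state? Judged by how far the bond changes have come at the transition state, 36% on average (under 40% early, over 60% late), the transition state is early; the per cent of the stretch says where it lies on the way, which is another measure. Along the path the bonds change in one stage.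

Next we watch the pairs C6 with C9 and S3 with O4: at 50% of the stretch of the path in which the bonds change the electronic energy at B3LYP-D3(BJ)/def2-SVP in the gas phase is 9.4 kcal/mol above the complex of the two partners, with C6-C9 at 1.84 Å (bond order 0.60), S3-O4 at 2.49 Å (0.35). Then we look again at the same atoms, C6 with C9 and S3 with O4: at 97% of that stretch the energy is -14.3 kcal/mol, with C6-C9 at 1.53 Å (bond order 0.98), S3-O4 at 1.96 Å (0.76).

At 97% of that stretch the path is not yet at its end: the energy there lies 6.3 kcal/mol above the minimum at the product end of the path. The step carries a -20.6 kcal/mol reaction energy in electronic energy between the minima at the two ends of the path at B3LYP-D3(BJ)/def2-SVP in the gas phase. B3LYP-D3(BJ)/def2-SVP puts this step's reaction energy too high: on the same geometries ωB97M-V/def2-TZVP gives -33.0 kcal/mol.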